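Draw the substrate, `Clc1cccc(/[CH:7]=[CH:1]/[O:6][CH2:2][CH:8]=[CH2:9])c1`, and the groups on the reacting atoms are easy to read. C7 carries the meta-chlorophenyl ring and one hydrogen, and a double bond joins it to C1. C1 carries one hydrogen and is bonded to the ether oxygen, O6. On the other side of that oxygen sits C2, a methylene group, and next to it comes C8, with one hydrogen. A double bond joins C8 to C9, a methylene end. The chlorine stands on the ring, meta to the point where C7 is attached. The aryl ring on C7 is the only substituent on the chain of reacting atoms. That makes the substrate an allyl vinyl ether with an aryl group on the vinyl end, and the reaction a Claisen rearrangement.

The rearrangement runs `Clc1cccc(/[CH:7]=[CH:1]/[O:6][CH2:2][CH:8]=[CH2:9])c1>>Clc1cccc([C@H:7]([CH2:9][CH:8]=[CH2:2])[CH:1]=[O:6])c1`. C7-C9 forms and O6-C2 breaks. C1-O6 rises to a double bond, which gives the aldehyde, and C2-C8 rises to a double bond, which gives the new alkene. C7-C1 and C8-C9 each drop to a single bond. C7 ends up bearing the aryl ring, the aldehyde carbon C1 and the allyl chain, in the product `C=CC[C@H](C=O)c1cccc(Cl)c1`.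

Both paths make and break exactly these bonds, between the same two structures. The fork lies in the shape alone. At the transition state C7, C1, O6, C2, C8 and C9 form a ring of six atoms, and that ring goes by the name boat on one path and chair on the other. The questions for a chemist are how high each barrier stands and what can be told apart at the two saddle points.

The forecaster reasoned that the boat would suffer from eclipsing of the two allylic fragments. It also expected a repulsion between the orbitals at C1 and C8 in the boat. The forecaster thought that the aryl group on C7 would leave that ordering unchanged. The meta-chloro group was thought to act equally on both paths. The forecaster argued that the unsubstituted C9 would add no penalty specific to either shape. The forecaster expected that the chair path would have the lower barrier. The forecaster judged that the gap would be the intrinsic chair preference of an acyclic system of this kind.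

Energies are given in electronic energy at ωB97M-V/def2-TZVP//B3LYP-D3(BJ)/def2-SVP in the gas phase, unless something else is named, and a barrier is counted from the reactant at its lowest located minimum. The blind forecast that the chair path would have the lower barrier holds: the barrier in electronic energy above the reactant at its lowest located minimum at ωB97M-V/def2-TZVP//B3LYP-D3(BJ)/def2-SVP in the gas phase on the chair path, 31.5 kcal/mol, is lower than that on the boat path, 35.7 kcal/mol. On the size of the separation, the blind forecast of 5.5 kcal/mol for the gap by which the chair path would lie below the other, both barriers taken in electronic energy above the reactant at its lowest located minimum at ωB97M-V/def2-TZVP//B3LYP-D3(BJ)/def2-SVP in the gas phase, came out 1.3 kcal/mol too large, which counts as a hit.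

Put directly, the barrier in electronic energy above the reactant at its lowest located minimum at ωB97M-V/def2-TZVP//B3LYP-D3(BJ)/def2-SVP in the gas phase of the chair path lies 4.2 kcal/mol below that of the boat path. The chair path is favoured over the boat path, of the paths computed.

Does the product side tell the two paths apart? The reaction energy in electronic energy between the separate, relaxed molecules of the two sides at ωB97M-V/def2-TZVP//B3LYP-D3(BJ)/def2-SVP in the gas phase on the boat path, -16.3 kcal/mol, and that on the chair path, -16.0 kcal/mol, are about the same.

What, then, can be read at the saddle points themselves? Charges are IAO charges and bond orders are Wiberg bond orders in the IAO basis, at B3LYP-D3(BJ)/def2-SVP. As for where each saddle point stands between reactant and product, the transition state is central in both paths. The natural bond to look at is O6-C2, the link between the ether oxygen and the allyl part. Here the two shapes can be read one beside the other: O6-C2 stands at 62% of its change in bond order at the boat transition state, and O6-C2 stands at 57% of its change in bond order at the chair transition state.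

The new bond, C7-C9, joins the carbon bearing the aryl ring to the methylene end. Against the breaking bond, at the boat transition state, C7-C9 is less advanced than O6-C2, and at the chair transition state, C7-C9 is less advanced than O6-C2. Set side by side, the two paths are about the same in the share of its change in bond order that C7-C9 has made, the charge on C7, the charge on O6, the charge on C2 and the charge on C9, all at the transition state.

A reader who wants to see how far the gap hangs on the method can put a second comparison beside it: the barrier in electronic energy above the reactant at its lowest located minimum at B3LYP-D3(BJ)/def2-SVP in the gas phase on the chair path, 26.1 kcal/mol, is lower than that on the boat path, 29.5 kcal/mol.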